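On both sides of this step I find the same methyl ester, the same five-membered ring with two oxygens and a nitrogen, and the same chlorophenyl group on that ring. I also find the same stereocentre, the ring carbon that carries the chlorophenyl group. I set those aside and look at the step itself: `[Pd+:4]<-1<-2([c:3]3c(cccc3)C3O[C@H](ON=3)c3c(Cl)cccc3)(<-[P:2](CC[P:1]1(C)C)(C)C)<-[CH2:5]=[CH:6]2C(OC)=O>>[Pd+:4]<-1<-2([C@H:6](C(OC)=O)[CH2:5][c:3]32ccccc3C2O[C@H](ON=2)c2c(cccc2)Cl)<-[P:2](C)(CC[P:1]1(C)C)C`

The structures and energies were computed with OrbMol v2 (a neural network potential). I begin at the metal. In the starting complex Pd4 holds bis(dimethylphosphino)ethane. With Pd4, the atoms P1 and P2 and the two carbons between them form a five-membered ring. C3 belongs to a benzene ring, and the ring carbon beside it carries the oxygen-rich ring. C5 and C6 make up the alkene, with C5 a terminal carbon and C6 the bearer of the ester. I can name the event now. The step is an insertion of an alkene into a bond between cationic palladium and an aryl carbon. I check which atoms are involved. In the drawing C3-C5 forms while Pd4-C5 breaks and Pd4-C3 loosens; C5-C6 drops from a double to a single bond, and Pd4-C6 goes from a dative to a single bond. At the end, C6 carries a hydrogen, the ester, C5 and the metal, and the drawing fixes its configuration. I also note the total charge. The whole is a cation with one charge, treated without a counterion.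

The drawing leaves me some questions. Which atoms lie opposite each other on the metal? On Pd4, C3 lies opposite P2 at the start and C6 opposite P1 at the end, and no rearranged form was computed. How does the alkene lie at the start? At the start the alkene already lies in the plane of the other ligands, and the cost of turning it from an upright form is not counted. What becomes of C3 at the end? At the end C3 still fills a site on Pd4, and the drawing gives this looser hold as an arrow.

Now I follow the shape through the three points. How far apart are the atoms of the new link? At the top of the barrier C3-C5 is 2.05 Å; it is 2.68 Å in the starting form and 1.53 Å in the final form. How much does the metal give up on C3? In the starting form Pd4-C3 is 2.07 Å, at the top of the barrier 2.14 Å. What about the metal and C5? In the starting form Pd4-C5 is 2.37 Å, at the top of the barrier 2.37 Å, in the final form 2.72 Å. Next I turn to the alkene link. C6-C5 runs from 1.36 Å in the starting form to 1.42 Å at the top of the barrier and to 1.53 Å in the final form. I check C6 on the metal. Pd4-C6 is 2.13 Å at the top of the barrier and 2.09 Å in the final form. The phosphorus atoms come last. Pd4-P2 comes to 2.29 Å at the top of the barrier, against 2.36 Å in the starting form and 2.24 Å in the final form. Pd4-P1 runs from 2.27 Å in the starting form to 2.30 Å at the top of the barrier and to 2.36 Å in the final form.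

I want the origin of the energies clear before I read them. OrbMol v2 imitates ωB97M-V/def2-TZVPD; a small network taught at that level on similar steps corrected its electronic energies. I also fix the reference. The measure is gas-phase electronic energy, from the first minimum. The step costs a 7.1 kcal/mol barrier. The barrier rests on one initial conformer. Where does the step finish? Counted from the start, the final form is 15.5 kcal/mol lower.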